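`C/[N:6]=[N+:1](\C)[N-:3]c1ccc(F)cc1.FC(F)(F)[C:7]#[CH:4]`

Five reacting atoms form the ring at the saddle point, N6, N1, N3, C4 and C7, in `C/[N:6]=[N+:1](\C)[N-:3]c1ccc(F)cc1.FC(F)(F)[C:7]#[CH:4]>>C[N:6]1[N:1](C)[N:3](c2ccc(F)cc2)[CH:4]=[C:7]1C(F)(F)F`. The step drawn here, read from left to right, is a 1,3-dipolar cycloaddition of an azimine to an alkyne.

What can be read from the drawing alone? The chain N6, N1, N3 carries a methyl group on N6, a methyl group on N1 and a fluorophenyl group on N3. The alkyne carries a trifluoromethyl group on C7 and a hydrogen on C4. Two bonds form, N6-C7 and N3-C4. N6-N1 drops to a single bond, and C7-C4 drops to a double bond. The drawing ends there, and it holds no energy.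

The saddle point and the minima on both sides were optimised at B3LYP-D3(BJ)/def2-SVP, and every other level here is a single point on those structures. What has to be known? How high is the barrier at the geometry's own level? What does each other level give? And how large is each shift against the geometry's own level?

Energies are given in electronic energy at B3LYP-D3(BJ)/def2-SVP in the gas phase, unless something else is named, and a barrier is counted from the separated molecules. For the starting figure, the calculation gives a 7.1 kcal/mol barrier in electronic energy above the separated molecules at B3LYP-D3(BJ)/def2-SVP in the gas phase. Is that figure tied to its level? The first single point yields a 7.4 kcal/mol barrier in electronic energy above the separated molecules at M06-2X/6-31G(d)//B3LYP-D3(BJ)/def2-SVP in the gas phase. The next single point takes another basis set and yields a 9.0 kcal/mol barrier in electronic energy above the separated molecules at M06-2X/6-311+G(d,p)//B3LYP-D3(BJ)/def2-SVP in the gas phase. The last takes another method on that basis set and yields an 11.6 kcal/mol barrier in electronic energy above the separated molecules at ωB97X-D/6-311+G(d,p)//B3LYP-D3(BJ)/def2-SVP in the gas phase.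

What separates the two sides of the drawn equation, the relaxed reactants and the relaxed product? The geometry's own level brings a -62.3 kcal/mol reaction energy in electronic energy between the separate, relaxed molecules of the two sides at B3LYP-D3(BJ)/def2-SVP in the gas phase. The first single point brings a -66.0 kcal/mol reaction energy in electronic energy between the separate, relaxed molecules of the two sides at M06-2X/6-31G(d)//B3LYP-D3(BJ)/def2-SVP in the gas phase. The second brings a -62.2 kcal/mol reaction energy in electronic energy between the separate, relaxed molecules of the two sides at M06-2X/6-311+G(d,p)//B3LYP-D3(BJ)/def2-SVP in the gas phase. The third brings a -62.5 kcal/mol reaction energy in electronic energy between the separate, relaxed molecules of the two sides at ωB97X-D/6-311+G(d,p)//B3LYP-D3(BJ)/def2-SVP in the gas phase.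

Now the shifts of the barrier, level by level, in the same order. For the first single point, in electronic energy in the gas phase, the change from B3LYP-D3(BJ)/def2-SVP to M06-2X/6-31G(d)//B3LYP-D3(BJ)/def2-SVP moves the barrier, counted from the separated molecules, by 0.3 kcal/mol, which counts as about the same. For the second, in electronic energy in the gas phase, the change from B3LYP-D3(BJ)/def2-SVP to M06-2X/6-311+G(d,p)//B3LYP-D3(BJ)/def2-SVP raises the barrier, counted from the separated molecules, by 1.9 kcal/mol. For the third, in electronic energy in the gas phase, the change from B3LYP-D3(BJ)/def2-SVP to ωB97X-D/6-311+G(d,p)//B3LYP-D3(BJ)/def2-SVP raises the barrier, counted from the separated molecules, by 4.4 kcal/mol.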